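Let us start where the forecaster stood. It could see the structures, the bonds that change, the level and the medium, and it could see no number of the calculation. On the board we draw `[BH3-:4][NH3+:9].C[C@@H](c1ccoc1)[CH:5]=[O:3]>>[BH2:4][NH2:9].C[C@@H](c1ccoc1)[CH2:5][OH:3]`. As drawn, from left to right, this step is a transfer of two hydrogens from an amine borane to a carbonyl group. Partner A is `[BH3-:4][NH3+:9]`, which bears N9, B4, H4 and H9, and partner B is `C[C@H]([CH:5]=[O:3])c1ccoc1`, which bears O3 and C5.

What can we read off the drawing? In partner A, B4 is bonded to N9, with H4 on B4 and H9 on N9. In partner B, C5 and O3 make up the carbonyl group, and C5 is joined to a carbon that bears a methyl group and a furan ring. Two bonds form, H9-O3 and H4-C5, and two break, H9-N9 and B4-H4, while C5-O3 drops to a single bond.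

Now the forecaster's reasoning. The forecaster reasoned that the B4-H4 bond would be strong and that C5 would be only moderately electrophilic. It concluded that the hydride transfer would be the more demanding part. The proton moving from N9 to O3 was thought to be facile and to lag. The forecaster pictured H9 still close to N9 at the transition state, with H9-O3 still long. It expected the hydride to stand about midway there, and it concluded that the transition state would be central. The forecaster reasoned that bringing two molecules together would carry an entropic cost, and it expected that cost to add to the barrier.

We turn to the calculation, and we begin with the energies. What follows is free energy (low modes after Grimme, 1 M) at ωB97X-D/def2-TZVP on geometries from B3LYP-D3(BJ)/def2-SVP in the gas phase wherever nothing else is named, with each barrier counted from the separated molecules. Between the two sides of the step we have a reaction energy of -22.3 kcal/mol in free energy (low modes after Grimme, 1 M) between the separate, relaxed molecules of the two sides at ωB97X-D/def2-TZVP//B3LYP-D3(BJ)/def2-SVP in the gas phase. For the climb to the top, the calculation gives a barrier of 11.7 kcal/mol in free energy (low modes after Grimme, 1 M) above the separated molecules at ωB97X-D/def2-TZVP//B3LYP-D3(BJ)/def2-SVP in the gas phase. The blind forecast of 27.0 kcal/mol for the barrier in free energy (low modes after Grimme, 1 M) above the separated molecules at ωB97X-D/def2-TZVP//B3LYP-D3(BJ)/def2-SVP in the gas phase was 15.3 kcal/mol too high.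

At the top we find a single imaginary frequency of 756i cm-1, and the path has a single stage. Within that mode, H4-C5 makes up 35% of the stretching of the four forming and breaking bonds in the imaginary mode, and H9-O3 makes up 31% of the stretching of the four forming and breaking bonds in the imaginary mode. On the side of the bonds that break, H9-N9 makes up 18% of the stretching of the four forming and breaking bonds in the imaginary mode, and B4-H4 makes up 15% of the stretching of the four forming and breaking bonds in the imaginary mode.

Where does the charge stand at this point? The bond orders are of Wiberg's kind, in the IAO basis and the charges are IAO charges, at B3LYP-D3(BJ)/def2-SVP. Across the two molecules, partner A has given up 0.27 e of charge at the transition state, and partner B has taken up 0.27 e of charge at the transition state. At the boron end the path opens with B4 with a charge of -0.34 e at the reactant end of the path, and we then meet B4 with a charge of -0.16 e at the transition state. At the oxygen end we start from O3 with a charge of -0.40 e at the reactant end of the path and come to O3 with a charge of -0.55 e at the transition state.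

What does it cost to bring the partners into this arrangement? The electronic distortion energy of partner A at B3LYP-D3(BJ)/def2-SVP in the gas phase, 20.4 kcal/mol, is larger than that of partner B, 16.7 kcal/mol. Against that stands an electronic interaction energy of -40.9 kcal/mol between the two distorted partners at the transition state at B3LYP-D3(BJ)/def2-SVP in the gas phase. Turning to the frontier orbitals, the gap from the HOMO of partner A to the LUMO of partner B at B3LYP-D3(BJ)/def2-SVP, 6.5 eV, and the gap from the HOMO of partner B to the LUMO of partner A at B3LYP-D3(BJ)/def2-SVP, 6.4 eV, are about the same.

Now the geometry, atom by atom. For the oxygen end of the path of H9, the optimised structure has H9-O3 at 1.37 Å at the transition state. The forecast of 1.52 Å for H9-O3 was 0.15 Å too long. The path finishes with H9-O3 at 0.97 Å at the product end of the path. On the nitrogen side we begin with H9-N9 at 1.03 Å at the reactant end of the path, and the transition state has H9-N9 at 1.15 Å at the transition state. The forecast of 1.12 Å for H9-N9 was 0.03 Å too short, which counts as a hit. For H4, the boron side opens with B4-H4 at 1.23 Å at the reactant end of the path and comes to B4-H4 at 1.37 Å at the transition state. On the carbon side the transition state has H4-C5 at 1.38 Å, and the path finishes with H4-C5 at 1.11 Å at the product end of the path.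

How far has each bond come? Looking at the bond orders, the bond order of H4-C5 at the transition state, 0.43, is larger than that of H9-O3, 0.29, and the bond order of H9-N9 at the transition state, 0.60, is larger than that of B4-H4, 0.51. For the bonds to H9, H9-O3 stands at 31% of its change in bond order at the transition state, and H9-N9 stands at 31% of its change in bond order. For the bonds to H4, H4-C5 stands at 45% of its change in bond order, and B4-H4 stands at 48% of its change in bond order. At the transition state, B4-H4 is further along than H9-N9. On average the four forming and breaking bonds stand at 39% of their change in bond order at the transition state. The blind forecast that the transition state would be central does not hold: this is an early transition state.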